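Start with the groups you can see in `O=[C:4]=[C:7](Cl)Cl.ClC(Cl)=[C:8]=[O:5]>>O=[C:4]1[C:7](Cl)(Cl)[C:8](=C(Cl)Cl)[O:5]1`. What stands on the left? The same molecule twice: a ketene, a chain of oxygen, carbon and carbon held by two adjacent double bonds, with two chlorines on the end carbon. The central carbon carries no group at all, only its two double-bonded neighbours.

Now read the labels. In one copy they mark the central carbon C4 and the chlorine-bearing carbon C7; the oxygen on C4 has no label. In the other copy they mark the central carbon C8 and its oxygen O5, and the chlorine-bearing end has no label.

Which bonds must change? Trace each atom across the arrow. C7 keeps both chlorines and ends up bonded to C4 and C8, so C7-C8 is a new bond and C7-C4 drops to a single bond. C4 stays a carbonyl carbon, and C4-O5 forms. C8 keeps its double bond to the unlabelled carbon, and C8-O5 drops to a single bond.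

What do you get? Walk round the product: a carbonyl carbon, a carbon with two chlorines, a carbon with a double bond out of the ring to a carbon with two chlorines, then an oxygen, and back to the carbonyl carbon. That is a four-membered ring of three carbons and one oxygen, a lactone. Notice how the two copies enter alike and leave in different roles: one spends its carbon-carbon double bond, the other its carbon-oxygen double bond. Nothing leaves, and every atom of both partners stands in the product.

How high is the barrier to this pairing?

Each number in a solvent rests on single points at the gas-phase geometries, in electronic energy at B3LYP-D3(BJ)/def2-SVP, and is set against the gas phase; the barrier is counted from the complex of the two partners; up to 0.5 kcal/mol counts as about the same. The calculation finds a barrier of 23.2 kcal/mol in the gas phase. The conductor-like model lowers the barrier by 3.9 kcal/mol in acetonitrile and lowers it by 2.0 kcal/mol in toluene. SMD lowers the barrier by 3.4 kcal/mol in acetonitrile and lowers it by 1.6 kcal/mol in toluene. The conductor-like model and SMD lie within 0.5 kcal/mol of each other in the barrier, for each solvent. Charges are IAO charges. The labelled atoms are the two central carbons C4 and C8, the chlorine-bearing carbon C7 and the oxygen O5, and at them C7-C8 and C4-O5 form, and C7-C4 and C8-O5 each drop to a single bond. Signs aside, the labelled atoms bear about as much charge at the transition state as at the reactant end of the path. In every 100 steps computed alike whose labelled atoms bear about as much charge, signs aside, at the transition state, acetonitrile in the conductor-like model lowers the barrier in 48, raises it in 17 and leaves it about the same in 35: this step belongs to the 48 with the lower barrier; in SMD acetonitrile lowers this step's barrier.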